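Start with what is drawn. The diene `[CH2:8]=[CH:2]/[CH:1]=[CH:6]/COC` runs C6, C1, C2, C8; C6 carries a methoxymethyl group, and C8 is a plain methylene end. The dienophile `O=C/[CH:5]=[CH:3]/Cl` has its double bond between C5 and C3; C5 carries the aldehyde group, C3 carries the chlorine. Two bonds form: C8-C5 is a new bond, and C6-C3 is a new bond. C2-C1 rises to a double bond. C8-C2 drops to a single bond, C1-C6 drops to a single bond, and C5-C3 drops to a single bond. The product `COC[C@@H]1C=CC[C@@H](C=O)[C@@H]1Cl` is a cyclohexene in which the methoxymethyl group, the chlorine and the aldehyde group stand on three neighbouring ring carbons. At the saddle point the reacting atoms form a ring of six atoms, and its shape is exo, with the aldehyde's carbonyl group s-cis to the C5-C3 double bond.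

Now the estimate from the structures alone. The forecaster reasoned that the aldehyde group on C5 pulls electron density out of the double bond, and it reasoned that this should bring the barrier below that of an unsubstituted diene and alkene. The forecaster thought that the chlorine on C3 and the substituents gathered next to C6-C3 would push the barrier back up. It reasoned that the exo arrangement would forgo some stabilisation from the aldehyde group. For the reaction energy, the forecaster argued that trading two pi bonds for two sigma bonds should release a lot of energy, and it expected the three neighbouring substituents on the new ring to take some of that back, mistakenly treating them as eclipsed when in a half-chair cyclohexene they are roughly staggered.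

Convention for these notes: energies are given in electronic energy at ωB97M-V/def2-TZVP//B3LYP-D3(BJ)/def2-SVP in the gas phase, unless something else is named, and a barrier is counted from the separated molecules. For this saddle point the calculation finds a 16.9 kcal/mol barrier in electronic energy above the separated molecules at ωB97M-V/def2-TZVP//B3LYP-D3(BJ)/def2-SVP in the gas phase. On the height of the barrier, the blind forecast of 20.0 kcal/mol for the barrier in electronic energy above the separated molecules at ωB97M-V/def2-TZVP//B3LYP-D3(BJ)/def2-SVP in the gas phase was 3.1 kcal/mol too high. The cycloadduct comes out with a reaction energy of -46.7 kcal/mol in electronic energy between the separate, relaxed molecules of the two sides at ωB97M-V/def2-TZVP//B3LYP-D3(BJ)/def2-SVP in the gas phase. The blind forecast of -35.0 kcal/mol for the reaction energy in electronic energy between the separate, relaxed molecules of the two sides at ωB97M-V/def2-TZVP//B3LYP-D3(BJ)/def2-SVP in the gas phase was 11.7 kcal/mol too high.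

That number for the barrier is one of several for the same saddle point. Keeping the structures fixed and swapping the method: on the geometries optimised at B3LYP-D3(BJ)/def2-SVP, the saddle point's and those of the minima on both sides, the barrier in electronic energy above the separated molecules in the gas phase comes to 8.9 kcal/mol at B3LYP-D3(BJ)/def2-SVP, 12.2 kcal/mol at PBE0-D3(BJ)/def2-TZVP, 13.2 kcal/mol at ωB97X-D/def2-SVP, 18.8 kcal/mol at ωB97X-D/def2-TZVP and 16.9 kcal/mol at ωB97M-V/def2-TZVP. Counted as shifts against the geometry's own method, in electronic energy in the gas phase, the change from B3LYP-D3(BJ)/def2-SVP to PBE0-D3(BJ)/def2-TZVP//B3LYP-D3(BJ)/def2-SVP raises the barrier, counted from the separated molecules, by 3.4 kcal/mol. With the other functional in the same basis, in electronic energy in the gas phase, the change from B3LYP-D3(BJ)/def2-SVP to ωB97X-D/def2-SVP//B3LYP-D3(BJ)/def2-SVP raises the barrier, counted from the separated molecules, by 4.3 kcal/mol. With that functional and the other basis, in electronic energy in the gas phase, the change from B3LYP-D3(BJ)/def2-SVP to ωB97X-D/def2-TZVP//B3LYP-D3(BJ)/def2-SVP raises the barrier, counted from the separated molecules, by 9.9 kcal/mol.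

Then the medium, toluene to begin with: going from the gas phase to a conductor-like polarizable continuum model of toluene at B3LYP-D3(BJ)/def2-SVP, in electronic energy, raises the barrier, counted from the separated molecules, by 1.1 kcal/mol. With the second toluene model, going from the gas phase to the SMD (solvation model based on density) continuum model of toluene at B3LYP-D3(BJ)/def2-SVP, in electronic energy, raises the barrier, counted from the separated molecules, by 1.7 kcal/mol. For acetonitrile, going from the gas phase to a conductor-like polarizable continuum model of acetonitrile at B3LYP-D3(BJ)/def2-SVP, in electronic energy, raises the barrier, counted from the separated molecules, by 2.1 kcal/mol. With the second acetonitrile model, going from the gas phase to the SMD (solvation model based on density) continuum model of acetonitrile at B3LYP-D3(BJ)/def2-SVP, in electronic energy, raises the barrier, counted from the separated molecules, by 2.3 kcal/mol.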